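Which bonds have to be made and broken in `C[C@@H:9]1[CH:2]=[C:4](C2OCCO2)[CH2:5][N:3]=[N:8]1>>C/[CH:9]=[CH:2]\[C:4](C1OCCO1)=[CH2:5].[N:3]#[N:8]`? C9-N8 and C5-N3 break. All of the making happens between atoms that are already bonded: C9-C2 rises to a double bond, C4-C5 rises to a double bond, and N3-N8 rises to a triple bond, while C2-C4 drops to a single bond.

The step drawn here, read from left to right, is a retro-Diels-Alder loss of dinitrogen from a 3,6-dihydropyridazine to a diene.

What does the reactant look like? It is a six-membered ring of four carbons and two nitrogens, and you can walk round it in the order C9, C2, C4, C5, N3, N8 and back to C9. The ring holds two double bonds, C2-C4 and N3-N8. What sits on these atoms? C9 carries the methyl group and one hydrogen, and it is the one stereocentre drawn in the ring. C2 bears one hydrogen. C4 bears the dioxolane ring, a five-membered ring with two oxygens, joined through the carbon between those oxygens. C5 is a methylene carbon with two hydrogens. Each nitrogen has one ring carbon as its neighbour, N3 beside C5 and N8 beside C9, and the other nitrogen as its partner.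

And what comes out? Two molecules. N3 and N8 leave as dinitrogen, bonded to each other alone. The four carbons C9, C2, C4 and C5 remain as an open chain, the diene. The stereocentre at C9 is gone, C5 is now a methylene end, and the new C9-C2 double bond is drawn with the methyl group and C4 cis to each other. The dioxolane ring stays on C4 as drawn on the left.

Both barriers are electronic energies in the gas phase, counted from the reactant at its lowest located minimum, on geometries from B3LYP-D3(BJ)/def2-SVP. From B3LYP-D3(BJ)/def2-SVP to B3LYP-D3(BJ)/def2-TZVP this step's barrier goes from 14.4 kcal/mol to 12.1 kcal/mol: by -2.3 kcal/mol. The 326 steps of its class computed alike show -1.7 kcal/mol in the median for that change, eight of ten between -2.0 kcal/mol and -1.2 kcal/mol: this step lies under the lower end of that span. Add the class's median to a barrier at B3LYP-D3(BJ)/def2-SVP: in eight of ten or more of these steps the sum lay within 0.5 kcal/mol of the barrier at B3LYP-D3(BJ)/def2-TZVP; on a next step of the class allow for as much. Tried on this step: 12.7 kcal/mol expected, 12.1 kcal/mol found at B3LYP-D3(BJ)/def2-TZVP: off by 0.6 kcal/mol, outside the allowance.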